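Bonds to track in `COC(OC)[C:4]1=[C:7](Cl)[CH2:2][S:9](=O)(=O)[CH2:3]1>>COC(OC)[C:4]([C:7](Cl)=[CH2:2])=[CH2:3].O=[S:9]=O`: C2-S9 and C3-S9 break, and the sulfur leaves the ring with its two oxygens as sulfur dioxide. One molecule goes in, two come out. Note to self on the reactant: it is a five-membered ring of one sulfur and four carbons, with one carbon-carbon double bond in the ring and two oxo oxygens on the sulfur. C2 and C3 are the methylene carbons on either side of S9. C4 and C7 are the double-bond carbons. C7 carries the chlorine and is the neighbour of C2. C4 is the neighbour of C3 and carries a dimethoxymethyl group, meaning a carbon with one hydrogen and two methoxy groups on it. The carbon frame shifts its double bonds: C2-C7 rises to a double bond, C4-C3 rises to a double bond, and C7-C4 drops to a single bond. The new organic molecule is an open chain of four carbons, running C2, C7, C4, C3, with a double bond at each end, and C2 and C3 are now methylene ends bearing only their two hydrogens.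

As drawn, this reaction is a cheletropic loss of sulfur dioxide from a 3-sulfolene to a diene; a card (a summary in numbers, counted over reactions of one class) of that class is counted over 34 such reactions that we have computed ourselves; without exception they start from a 3,4-disubstituted 3-sulfolene with a chloro, methoxy, methoxycarbonyl or trifluoromethyl group on a double-bond carbon of the ring; their size: 9 to 13 non-hydrogen atoms in all. Among the card's reactions the group on the other double-bond carbon changes. Energies are electronic energies at ωB97M-V/def2-TZVP//B3LYP-D3(BJ)/def2-SVP in the gas phase; a barrier counts from the minimum at the reactant end of the path. On the card the middle eight tenths of the barriers run from 30.8 kcal/mol to 35.3 kcal/mol, around a median of 33.9 kcal/mol. On its own members, one left out at a time, the card's estimate errs by 1.7 kcal/mol on the mean and stays within two kcal/mol for 68% of them. Made without this reaction, the estimate is 33.7 kcal/mol. 34.7 kcal/mol is the barrier from this reaction's own calculation. That lies inside the span of the card's middle eight tenths. The estimate came out 1.0 kcal/mol too low, a miss smaller than the card's mean error of 1.7 kcal/mol. The two breaking bonds go by length on the card: the shorter of each reaction with the shorter ones, the longer with the longer; at the saddle point, the shorter breaking bond (C2-S9 here) measures 2.07 Å to 2.23 Å in eight of ten of the card's reactions, 2.19 Å by the card's estimate and 2.21 Å in the calculation; the longer breaking bond (C3-S9 here) measures 2.36 Å to 2.42 Å in eight of ten of the card's reactions, 2.40 Å by the card's estimate and 2.41 Å in the calculation.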